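We begin with what stands on the board: `CC(=O)/[CH:5]=[CH:1]/[CH:6]=[CH2:3].c1coc([CH:7]=[O:2])n1>>CC(=O)[C@H:5]1[CH:1]=[CH:6][CH2:3][C@H:7](c2ncco2)[O:2]1`. The diene `[CH2:3]=[CH:6]/[CH:1]=[CH:5]/C(C)=O` carries an acetyl group on C5 and ends in a methylene at C3. The aldehyde `[O:2]=[CH:7]c1ncco1` carries the oxazol-2-yl ring on its carbon, C7. Beneath it we draw the second member, `CC(=O)/[CH:5]=[CH:1]/[CH:6]=[CH2:3].FC(F)[CH:7]=[O:2]>>CC(=O)[C@H:5]1[CH:1]=[CH:6][CH2:3][C@H:7](C(F)F)[O:2]1`, where the same diene meets `[O:2]=[CH:7]C(F)F` and a difluoromethyl group stands on C7. Two bonds form in each drawing, C3-C7 and C5-O2, and a ring of six atoms closes. The one thing we have changed sits directly on C7, an atom that gains a bond.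

Here we bring in what a forecaster expected from the structures alone. The forecaster reasoned that the barrier would depend on how electrophilic C7 is. It argued that the two fluorines would pull electron density away from C7 and offer no conjugation to the flat aldehyde. The forecaster expected the oxazol-2-yl ring to withdraw electrons too, but it reasoned that the ring's conjugation with the carbonyl would stabilise the flat reactant. It thought that part of this conjugation would be given up with the rehybridization of C7 on the way to the transition state. The forecaster concluded that the difluoromethyl member would have the lower barrier, and it guessed how wide the gap would be.

Unless something else is named, an energy here is an electronic energy at ωB97M-V/def2-TZVP on geometries from B3LYP-D3(BJ)/def2-SVP in the gas phase and a barrier is counted from the separated molecules. Each member's transition state is the exo one; the endo paths are not compared here. The blind forecast that the difluoromethyl member would have the lower barrier holds: the barrier in electronic energy above the separated molecules at ωB97M-V/def2-TZVP//B3LYP-D3(BJ)/def2-SVP in the gas phase for the oxazol-2-yl member, 24.2 kcal/mol, is higher than that for the difluoromethyl member, 20.0 kcal/mol. On the width of the gap, the blind forecast of 3.0 kcal/mol for the gap by which the difluoromethyl member would lie below the other, both barriers taken in electronic energy above the separated molecules at ωB97M-V/def2-TZVP//B3LYP-D3(BJ)/def2-SVP in the gas phase, came out 1.2 kcal/mol too small, which counts as a hit. In the calculation, the barrier in electronic energy above the separated molecules at ωB97M-V/def2-TZVP//B3LYP-D3(BJ)/def2-SVP in the gas phase of the oxazol-2-yl member lies 4.2 kcal/mol above that of the difluoromethyl member.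

Now we turn to the two transition states and take the bonds one at a time. The changed group stands on C7, and C3-C7 is the new bond at that carbon. We start there: C3-C7 at the transition state of the oxazol-2-yl member, 2.10 Å, is longer than that bond at the transition state of the difluoromethyl member, 2.01 Å. The new bond C5-O2 closes the ring at the carbon with the acetyl group. At that bond, C5-O2 at the transition state of the oxazol-2-yl member, 1.96 Å, is shorter than that bond at the transition state of the difluoromethyl member, 2.12 Å.

Lengths are one measure, and bond orders are another. The bond orders are of Wiberg's kind, in the IAO basis, at B3LYP-D3(BJ)/def2-SVP. The mean share of their change in bond order that the two forming bonds have made at the transition state of the difluoromethyl member, 40%, and that at the transition state of the oxazol-2-yl member, 44%, are about the same. Within the difluoromethyl member, at the transition state of the difluoromethyl member, C5-O2 is less advanced than C3-C7. How evenly do the two forming bonds change in each member? The synchronicity at the transition state of the difluoromethyl member, 0.77, is smaller than that at the transition state of the oxazol-2-yl member, 0.96. And where on the path does each saddle point stand? The transition state of the difluoromethyl member is early, and the transition state of the oxazol-2-yl member is central.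

We then go on to the products, `CC(=O)[C@H]1C=CC[C@H](c2ncco2)O1` and `CC(=O)[C@H]1C=CC[C@H](C(F)F)O1`. At the end of the step, the reaction energy in electronic energy between the separate, relaxed molecules of the two sides at ωB97M-V/def2-TZVP//B3LYP-D3(BJ)/def2-SVP in the gas phase for the oxazol-2-yl member, -26.0 kcal/mol, is higher than that for the difluoromethyl member, -31.7 kcal/mol. The board also gets a second pair of barriers: the barrier in electronic energy above the separated molecules at B3LYP-D3(BJ)/def2-SVP in the gas phase for the oxazol-2-yl member, 19.2 kcal/mol, is higher than that for the difluoromethyl member, 13.3 kcal/mol.

Does the C3-C7 distance at the transition state go along with the barrier in this pair?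

In this pair the lower barrier in electronic energy above the separated molecules at ωB97M-V/def2-TZVP//B3LYP-D3(BJ)/def2-SVP in the gas phase goes with the shorter C3-C7 distance at the transition state.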